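The groups around the reacting atoms can be read straight off the drawing: `CN(C)C(=O)[C@@H:3]([CH3:8])[N+:1](C)(C)[O-:6]>>CN(C)C(=O)[CH:3]=[CH2:8].C[N:1](C)[OH:6]`. As drawn, from left to right, this step is a Cope elimination. The starting material is a single neutral molecule, an amine oxide built on a propanamide skeleton. N1 carries two methyl groups, the oxygen O6 and the carbon C3. Its four bonds leave it with a formal positive charge, while O6, bonded to N1 alone, has the formal negative charge. C3 is the stereocentre of the molecule: it bears one hydrogen, the dimethylamide group through its carbonyl carbon, the methyl carbon C8, and N1. C8 is a plain methyl group, and H8 is one of its three hydrogens. The oxygen that receives the hydrogen and the carbon that gives it up belong to the same molecule, and no other reagent stands on the left of the arrow. Four bonds change. The H8-C8 bond breaks and the H8-O6 bond forms. The C3-N1 bond breaks, which separates the nitrogen, with its two methyl groups and its oxygen, from the carbon skeleton. The C8-C3 bond rises to a double bond. Two neutral molecules stand on the right. One is an acrylamide with a methylene end at C8, and C3 now bears one hydrogen and the dimethylamide group, with the stereocentre gone. The other is dimethylhydroxylamine, in which O6 now bears the former H8 and both formal charges are gone. Gas phase, electronic energies, barriers from the reactant at its lowest located minimum; the geometries come from B3LYP-D3(BJ)/def2-SVP. 29.0 kcal/mol at M06-2X/def2-TZVP, 28.6 kcal/mol at ωB97M-V/def2-TZVP: this step's barrier moves by -0.4 kcal/mol between the two. Its class, 58 steps computed alike, has a median of -0.7 kcal/mol for that change, with eight of ten from -1.0 kcal/mol to 0.0 kcal/mol: this step lies inside that span. A next step of this class computed alike: its barrier at M06-2X/def2-TZVP plus the class's median, give or take 0.7 kcal/mol, is what to expect at ωB97M-V/def2-TZVP: it held in eight of ten or more of these steps. Tried on this step: 28.3 kcal/mol expected, 28.6 kcal/mol found at ωB97M-V/def2-TZVP: off by 0.3 kcal/mol, inside the allowance.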